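Question: for the rearrangement `C[C:7]1(C)C([CH:4]=[CH2:1])C(O)[C:5]1=O>>C[C:7]1(C)C2C(O)[C:5](=O)[CH2:1][CH:4]21`, which bonds change in what sequence, and how high is the barrier?

Answer: the reactant is a ketone with a four-membered ring. That ring carries two methyl groups, a hydroxyl group and a vinyl group. C5 is the carbonyl carbon, and C7 is the ring carbon that bears the two methyl groups. C7 is bonded to C5 and also to the ring carbon that bears the vinyl group. The vinyl group consists of C4, its internal carbon, and C1, its methylene end. The hydroxyl group stands on the ring carbon next to C5. Going to the product, C7-C5 breaks, C7-C4 and C1-C5 form, and C4-C1 drops to a single bond. The product has a five-membered ring fused to a three-membered ring. In it, C1 is a methylene group between C4 and C5.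

From these structures the forecaster reasoned that C7-C5 would be the bond to go first. It argued that the end left at C5 would be acyl-like and that the end at C7 would be a tertiary centre, both well stabilized. The forecaster concluded that C7-C5 would change before C7-C4. It expected one transition state dominated by the stretch of C7-C5, with C1-C5 and C7-C4 still largely unformed there. Those two bonds should develop only beyond the saddle, so the path should have two stages under one barrier. The forecaster judged that the transition state would be central. The forecaster thought the barrier would stay below that of an unactivated ring opening. It reasoned that a carbon-carbon bond would still have to break essentially on its own.

Now the calculation. For all that comes next, the level is B3LYP-D3(BJ)/def2-SVP in the gas phase and the energies are given in electronic energy, unless something else is named; a barrier is counted from the minimum at the reactant end of the path. Charges are IAO charges and bond orders are Wiberg bond orders in the IAO basis.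

Where does the transition state lie? The transition state lies at 44% of the stretch of the path in which the bonds change. The atoms to watch there are C7, C5, C4 and C1. 44% into the stretch of the path in which the bonds change, the electronic energy at B3LYP-D3(BJ)/def2-SVP in the gas phase stands at 80.9 kcal/mol above the minimum at the reactant end of the path; C7-C4 is 2.13 Å long (bond order 0.20), C1-C5 is 1.68 Å long (0.71), C7-C5 is 1.98 Å long (0.51). The forecast that C1-C5 would still be largely unformed at the transition state does not hold: that bond is already mostly formed.

The climb to this saddle point is the barrier of the step. The refined energies give an 82.2 kcal/mol barrier in electronic energy above the minimum at the reactant end of the path at ωB97M-V/def2-TZVP//B3LYP-D3(BJ)/def2-SVP in the gas phase. The path's own figure is an 80.9 kcal/mol barrier in electronic energy above the minimum at the reactant end of the path at B3LYP-D3(BJ)/def2-SVP in the gas phase. The blind forecast of 35.0 kcal/mol for the barrier in electronic energy above the minimum at the reactant end of the path at B3LYP-D3(BJ)/def2-SVP in the gas phase was 45.9 kcal/mol too low. The blind forecast that the transition state would be central holds: judged by how far the bond changes have come at the transition state, 46% on average (under 40% early, over 60% late), the transition state is central; the per cent of the stretch says where it lies on the way, which is another measure.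

Do the bonds change together or one after the other? Along the path C1-C5 changes before C7-C4. The blind forecast that C7-C5 would change before C7-C4 along the path has the numbers leaning in its favour: they put C7-C5 ahead, though not by enough on every measure for a firm call. Then the profile as a whole: the forecast that the path would run in two stages does not hold: the path has a single stage.

The next bond to look at is C7-C4. 98% into the stretch of the path in which the bonds change, the electronic energy at B3LYP-D3(BJ)/def2-SVP in the gas phase stands at 38.4 kcal/mol above the minimum at the reactant end of the path; C7-C4 is 1.74 Å long (bond order 0.83), C1-C5 is 1.51 Å long (0.96), C7-C5 is 2.53 Å long (0.03). The point at 98% of that stretch is not the path's end: its energy stands 53.3 kcal/mol above the minimum at the product end of the path. The step has a reaction energy of -14.9 kcal/mol in electronic energy between the minima at the two ends of the path at B3LYP-D3(BJ)/def2-SVP in the gas phase.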